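Which groups sit on the reacting atoms in `CC(C)/[CH:3]=[S+:6]/[O-:2].Brc1ccc([CH:5]=[CH2:9])cc1>>CC(C)[C@H:3]1[S:6][O:2][C@@H:5](c2ccc(Br)cc2)[CH2:9]1`? C3 carries an isopropyl group and one hydrogen, and it is doubly bonded to S6, which bears a formal positive charge. S6 also holds O2, which bears a formal negative charge. In the other molecule, C5 carries one hydrogen and a benzene ring, and C9 is the methylene end of the vinyl group. The bromine stands on that ring, para to the vinyl group, and no bond at it changes.

Which bonds does the product require? The product `CC(C)[C@@H:3]1[CH2:9][C@H:5](c2ccc(Br)cc2)[O:2][S:6]1` holds a saturated ring of five atoms, running from C3 through S6, O2, C5 and C9 and back to C3. Two bonds form in this one step: C3-C9 and O2-C5. C3-S6 drops to a single bond, and C9-C5 drops to a single bond. S6-O2 is drawn single on both sides, and the formal charges on S6 and O2 are gone in the product.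

Which end of the vinyl group goes where? The carbon with the benzene ring, C5, ends up bonded to oxygen, and the methylene carbon, C9, ends up bonded to carbon. C9 is now a ring methylene between C3 and C5. Sulfur gains no bond to either vinyl carbon, and it stays linked to C3 and O2.

What does each ring carbon hold in the product? C3 holds the isopropyl group, S6, C9 and one hydrogen. C5 holds the benzene ring, O2, C9 and one hydrogen. Both are stereocentres as drawn.

What shape does the saddle point take? There the reacting atoms form a ring of five atoms, and the arrangement is endo.

How high is the barrier of this step?

Each number in a solvent rests on single points at the gas-phase geometries, in electronic energy at B3LYP-D3(BJ)/def2-SVP, and is set against the gas phase; the barrier is counted from the complex of the two partners; up to 0.5 kcal/mol counts as about the same. The calculation gives this step a barrier of 14.0 kcal/mol in the gas phase. For acetonitrile, the conductor-like model lowers the barrier by 1.1 kcal/mol; SMD lowers it by 1.9 kcal/mol. For toluene, the conductor-like model lowers the barrier by 0.5 kcal/mol; SMD lowers it by 1.2 kcal/mol: the first counts as about the same as in the gas phase. Of the two solvents in the conductor-like model, acetonitrile gives the lower barrier, by 0.6 kcal/mol.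

By charge is meant the IAO charge. The labelled atoms are C3, S6 and O2 of `CC(C)/[CH:3]=[S+:6]/[O-:2]` and C5 and C9 of `[CH2:9]=[CH:5]c1ccc(Br)cc1`: at them C3-C9 and O2-C5 form, C3-S6 and C9-C5 drop to single bonds, and S6-O2 is drawn single on both sides. At the transition state the labelled atoms bear 0.39 e less charge, signs aside, than at the reactant end of the path. Of every 100 steps computed alike whose labelled atoms bear over 0.10 e less charge, signs aside, at the transition state, acetonitrile in the conductor-like model lowers the barrier in 31, leaves it about the same in 35 and raises it in 34: this step is one of the 31 with the lower barrier; in SMD acetonitrile lowers this step's barrier. B3LYP-D3(BJ)/def2-SVP puts this step's gas-phase barrier too low: on the same geometries ωB97M-V/def2-TZVP gives 22.3 kcal/mol.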